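The bonds to be made and broken are read off the reaction `C[Si:8](C)(C)[CH2:1][C:4](c1cccc(Cl)c1)=[O:9]>>C[Si:8](C)(C)[O:9][C:4](c1cccc(Cl)c1)=[CH2:1]`: Si8-O9 forms and Si8-C1 breaks. As drawn, from left to right, this step is a 1,3-shift of a silyl group from carbon to oxygen. The reactant, `C[Si:8](C)(C)[CH2:1][C:4](=[O:9])c1cccc(Cl)c1`, is a ketone whose carbonyl carbon C4 carries a double bond to O9, a single bond to the methylene carbon C1 and a single bond to an aryl ring. That ring is a benzene ring with a chlorine atom meta to C4. C1 bears two hydrogens and stands between C4 and the silicon atom Si8, and Si8 bears three methyl groups in addition to C1. O9 is terminal in the reactant: its only neighbour is C4. Along the chain Si8-C1-C4-O9, the silicon and the oxygen are separated by two atoms, C1 and C4. Both structures are neutral as drawn, and they carry no formal charge on any atom. Two further bonds change in the same step: C1-C4 rises to a double bond, and C4-O9 drops to a single bond. The three methyl groups stay on Si8, the two hydrogens stay on C1, and the aryl ring stays on C4; the bonds of the ring and the bond to chlorine are untouched. The product, `[CH2:1]=[C:4]([O:9][Si:8](C)(C)C)c1cccc(Cl)c1`, is a silyl enol ether: O9 now bears Si8 as well as C4, Si8 has O9 as its fourth neighbour, and C1 is a methylene end doubly bonded to C4. Electronic energies in the gas phase, barriers from the reactant at its lowest located minimum; both levels on geometries from B3LYP-D3(BJ)/def2-SVP. From B3LYP/def2-SVP to B3LYP-D3(BJ)/def2-SVP this step's barrier goes from 32.6 kcal/mol to 34.1 kcal/mol: by +1.5 kcal/mol. Eight of ten of the 118 steps of its class computed alike show a move between -0.1 kcal/mol and +1.7 kcal/mol, with a median of +1.0 kcal/mol: this step lies inside that span. For a next step of this class computed alike: add the class's median to the barrier at B3LYP/def2-SVP and allow for 1.1 kcal/mol: in eight of ten or more of these steps the sum lay that near the barrier at B3LYP-D3(BJ)/def2-SVP. On this step itself 32.6 kcal/mol with the median added gives 33.6 kcal/mol, 0.5 kcal/mol from the 34.1 kcal/mol at B3LYP-D3(BJ)/def2-SVP: within that allowance; taken as it is, the barrier at B3LYP/def2-SVP misses that at B3LYP-D3(BJ)/def2-SVP by 1.5 kcal/mol; this step is itself among the 118 steps counted.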